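Start with what sits where on the drawing. In the azide `N#CC[N:9]=[N+:7]=[N-:8]`, the nitrogen N9 carries a cyanomethyl group, while in the alkyne `[CH:6]#[C:4]c1ccco1`, C4 carries a furan ring and C6 carries a hydrogen. With every reacting atom labelled, the step reads `N#CC[N:9]=[N+:7]=[N-:8].c1coc([C:4]#[CH:6])c1>>N#CC[n:9]1[n:7][n:8][cH:6][c:4]1-c1ccco1`. Two bonds must form, N9-C4 and N8-C6, and the five-membered ring of `N#CC[n:9]1[n:7][n:8][cH:6][c:4]1-c1ccco1` closes with the furan ring on C4 right beside the cyanomethyl group on N9.

The step drawn here, read from left to right, is a 1,3-dipolar cycloaddition of an azide to an alkyne.

From the structures alone, the forecaster reasoned that the cyanomethyl group would lower the azide's frontier orbitals and that the furyl alkyne would be a reasonably matched partner. The forecaster expected the furan ring and the cyanomethyl arm to get in each other's way as the bond between N9 and C4 forms, and that this would push the barrier up a little. On the energy released, the forecaster reasoned that trading a carbon-carbon pi bond and an azide pi bond for two new sigma bonds and a triazole ring should be strongly exothermic. It thought the furan ring would add a little stabilisation through conjugation with the new ring, and that a slight twist should take part of that back.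

Now for real energies: here the level is ωB97M-V/def2-TZVP//B3LYP-D3(BJ)/def2-SVP in the gas phase, energies are told in electronic energy and a barrier is measured from the separated molecules, save where something else is named. For the climb to the saddle point, the calculation gives a barrier of 17.1 kcal/mol above the separated molecules, in electronic energy at ωB97M-V/def2-TZVP//B3LYP-D3(BJ)/def2-SVP in the gas phase. The blind forecast of 25.5 kcal/mol for the barrier in electronic energy above the separated molecules at ωB97M-V/def2-TZVP//B3LYP-D3(BJ)/def2-SVP in the gas phase came out 8.4 kcal/mol too high.

A synthetic chemist will ask which barrier to quote, so take the kinds of energy one at a time. Zero-point energy comes first, with a barrier of 17.9 kcal/mol above the separated molecules, in electronic energy with zero-point energy at ωB97M-V/def2-TZVP//B3LYP-D3(BJ)/def2-SVP in the gas phase. Enthalpy is the next stop, at a barrier of 17.5 kcal/mol above the separated molecules, in enthalpy at ωB97M-V/def2-TZVP//B3LYP-D3(BJ)/def2-SVP in the gas phase. Free energy then brings a barrier of 30.0 kcal/mol above the separated molecules, in free energy (harmonic, 1 atm) at ωB97M-V/def2-TZVP//B3LYP-D3(BJ)/def2-SVP in the gas phase. Grimme's treatment of the low modes leads to a barrier of 31.1 kcal/mol above the separated molecules, in free energy (low modes after Grimme, 1 atm) at ωB97M-V/def2-TZVP//B3LYP-D3(BJ)/def2-SVP in the gas phase.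

A standard state is the reference concentration or pressure at which each molecule is counted, and for a dissolved species that reference is the molar one. On that footing the climb stands at a barrier of 28.1 kcal/mol above the separated molecules, in free energy (harmonic, 1 M) at ωB97M-V/def2-TZVP//B3LYP-D3(BJ)/def2-SVP in the gas phase. The Grimme version on the same footing is a barrier of 29.2 kcal/mol above the separated molecules, in free energy (low modes after Grimme, 1 M) at ωB97M-V/def2-TZVP//B3LYP-D3(BJ)/def2-SVP in the gas phase.

So far every count has run from the separated molecules. Another starting point gives a barrier of 23.0 kcal/mol above the complex of the two partners, in electronic energy at ωB97M-V/def2-TZVP//B3LYP-D3(BJ)/def2-SVP in the gas phase. In free energy the same starting point gives a barrier of 24.9 kcal/mol above the complex of the two partners, in free energy (harmonic, 1 atm) at ωB97M-V/def2-TZVP//B3LYP-D3(BJ)/def2-SVP in the gas phase.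

Last comes where the step leads. The path ends with a reaction energy of -68.9 kcal/mol between the minima at the two ends of the path, in electronic energy at ωB97M-V/def2-TZVP//B3LYP-D3(BJ)/def2-SVP in the gas phase. The geometry method alone shows a reaction energy of -68.2 kcal/mol between the minima at the two ends of the path, in electronic energy at B3LYP-D3(BJ)/def2-SVP in the gas phase. The full molecules show a reaction energy of -74.7 kcal/mol between the separate, relaxed molecules of the two sides, in electronic energy at ωB97M-V/def2-TZVP//B3LYP-D3(BJ)/def2-SVP in the gas phase. The blind forecast of -62.0 kcal/mol for the reaction energy in electronic energy between the separate, relaxed molecules of the two sides at ωB97M-V/def2-TZVP//B3LYP-D3(BJ)/def2-SVP in the gas phase came out 12.7 kcal/mol too high.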